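Question: how high is the barrier of this step, and what does its transition state look like?

The forecaster could see the structures, the bonds that change, the level and the medium; it could see no number of the calculation. The step as drawn is `COC(=O)[C:5]#[N+:8][S-:3].C[C:7](C)=[CH:1]OC(F)(F)F>>COC(=O)[C:5]1=[N:8][S:3][C:7](C)(C)[C@H:1]1OC(F)(F)F`. As drawn, from left to right, this step is a 1,3-dipolar cycloaddition of a nitrile sulfide to an alkene. Partner A is `COC(=O)[C:5]#[N+:8][S-:3]`, which bears S3, C5 and N8, and partner B is `C[C:7](C)=[CH:1]OC(F)(F)F`, which bears C1 and C7.

Partner A is a chain in which S3 is bound to N8 and N8 is bound to C5, and C5 also carries the ester group. In partner B, C1 carries one hydrogen and the trifluoromethoxy group, C7 carries two methyl groups, and C1 and C7 share a double bond. C5-C1 forms, S3-C7 forms, and C1-C7 drops to a single bond. C5-N8 is drawn triple on the left and double on the right. The product holds a five-membered ring.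

The forecaster reasoned that the ester group would make C5 the electrophilic end of the dipole. It reasoned that the sulfur end would be soft and would carry much of the negative charge. The forecaster judged the trifluoromethoxy oxygen a weakened donor, and it mistakenly thought that C1 would still carry more electron density than C7, whereas an oxygen donor on C1 enriches the far carbon, C7. C7 should bear a developing positive charge well thanks to its two methyl groups. The forecaster expected bonding to begin between C5 and C1, and it pictured the long polarizable sulfur following at a larger separation. The forecaster reasoned that the bimolecular step would give up translational and rotational freedom, and it expected this to inflate the free-energy barrier over the electronic one. It thought of the nitrile sulfide as a high-energy dipole, and it expected a strongly exergonic step. That should push the transition state toward the reactant side, with both forming bonds still long. The forecaster concluded that the transition state would be early, and it committed itself to a figure for the barrier and a length for each forming bond.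

The calculation locates a saddle point with a single imaginary frequency of 368i cm-1, and the path has a single stage. The optimised structure has C5-C1 at 2.17 Å at the transition state. The forecast of 2.20 Å for C5-C1 was 0.03 Å too long, which counts as a hit. The other new contact comes as S3-C7 at 2.89 Å. The forecast of 2.60 Å for S3-C7 was 0.29 Å too short. The closed ring has C5-C1 at 1.52 Å at the product end of the path and S3-C7 at 1.88 Å.

The bond orders are of Wiberg's kind, in the IAO basis and the charges are IAO charges, at B3LYP-D3(BJ)/def2-SVP. How far have the bonds come? The saddle point carries C5-C1 with a bond order of 0.31 at the transition state and S3-C7 with a bond order of 0.21. Beside them stand C5-N8 with a bond order of 2.11 and C1-C7 with a bond order of 1.56. On the scale of the whole path, C5-C1 has made 31% of its change in bond order, and S3-C7 has made 23% of its change in bond order. On average the two forming bonds stand at 27% of their change in bond order, with a synchronicity of 0.85 at the transition state. The motion across the saddle point has its own account: C5-C1 makes up 78% of the stretching of the two forming bonds in the imaginary mode, and S3-C7 makes up 22% of the stretching of the two forming bonds in the imaginary mode. The blind forecast that the transition state would be early holds: the transition state is early.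

Charge passes between the partners at this point: partner A has taken up 0.04 e of charge at the transition state, and partner B has given up 0.04 e of charge at the transition state. The frontier orbitals of the separate molecules offer a related comparison. The gap from the HOMO of partner B to the LUMO of partner A at B3LYP-D3(BJ)/def2-SVP, 4.4 eV, is smaller than the gap from the HOMO of partner A to the LUMO of partner B at B3LYP-D3(BJ)/def2-SVP, 6.7 eV.

What remains is the energy. Energies are given in free energy (low modes after Grimme, 1 atm) at ωB97M-V/def2-TZVP//B3LYP-D3(BJ)/def2-SVP in the gas phase, unless something else is named, and a barrier is counted from the separated molecules. The whole step comes to a -35.6 kcal/mol reaction energy in free energy (low modes after Grimme, 1 atm) between the separate, relaxed molecules of the two sides at ωB97M-V/def2-TZVP//B3LYP-D3(BJ)/def2-SVP in the gas phase. The cost of reaching the saddle point can be divided between the partners. The electronic distortion energy of partner A at B3LYP-D3(BJ)/def2-SVP in the gas phase, 14.4 kcal/mol, is larger than that of partner B, 8.6 kcal/mol. The 14.4 kcal/mol of electronic energy to distort partner A, the 8.6 kcal/mol of electronic energy to distort partner B and the electronic interaction energy of -18.4 kcal/mol between them add up to the barrier of 4.6 kcal/mol in electronic energy above the separated molecules at B3LYP-D3(BJ)/def2-SVP in the gas phase. The barrier in free energy comes last. With the saddle point and the minima on both sides kept as optimised at B3LYP-D3(BJ)/def2-SVP, the barrier in free energy (low modes after Grimme, 1 atm) above the separated molecules in the gas phase comes to 19.4 kcal/mol at B3LYP-D3(BJ)/def2-SVP, 23.9 kcal/mol at B3LYP-D3(BJ)/def2-TZVP, 26.7 kcal/mol at M06-2X/def2-TZVP, 23.4 kcal/mol at ωB97X-D/def2-SVP and 24.8 kcal/mol at ωB97M-V/def2-TZVP. The blind forecast of 25.0 kcal/mol for the barrier in free energy (low modes after Grimme, 1 atm) above the separated molecules at ωB97M-V/def2-TZVP//B3LYP-D3(BJ)/def2-SVP in the gas phase was 0.2 kcal/mol too high, which counts as a hit.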